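Look at what sits on the reacting atoms in `c1ccc([CH:1]=[N+:5]=[N-:4])cc1.C[C:9]#[C:6]CC#N>>C[C:9]1=[C:6](CC#N)[N:4]=[N:5][C@@H:1]1c1ccccc1`. C1 is the diazo carbon: it carries a phenyl ring and one hydrogen, and it is bonded to N5, with N4 as the terminal nitrogen of the chain. N5 and N4 carry the formal charges as drawn, plus on N5 and minus on N4. On the alkyne, C9 carries a methyl group. C6 carries a methylene carbon, and that carbon bears the cyano group. The cyano group is one carbon removed from C6 and is drawn the same on both sides of the arrow. C9 and C6 carry different groups, so the drawing fixes which end of the alkyne meets which end of the diazo unit: C9 goes to C1 and C6 goes to N4.

The step drawn here, read from left to right, is a 1,3-dipolar cycloaddition of a diazo compound to an alkyne.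

Two bonds form, C1-C9 and N4-C6. The new ring in the drawn product has five atoms, two of them nitrogen. C1-N5 drops to a single bond. C9-C6 is a triple bond on the left and a double bond on the right. C1 keeps its phenyl ring and its hydrogen, C9 keeps its methyl group, and C6 keeps its side chain with the cyano group.

For the path below, what follows is electronic energy at B3LYP-D3(BJ)/def2-SVP in the gas phase, with each barrier counted from the complex of the two partners, wherever nothing else is named. Bond orders are Wiberg bond orders in the IAO basis.

Where along the path does the transition state lie? 33% of the stretch of the path in which the bonds change lies before the transition state. The atoms to watch there are C1 and C9, and N4 and C6: at 33% of the stretch of the path in which the bonds change, the electronic energy at B3LYP-D3(BJ)/def2-SVP in the gas phase is 19.9 kcal/mol above the complex of the two partners, with C1-C9 at 2.29 Å (bond order 0.28), N4-C6 at 2.26 Å (0.26).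

How high is that climb? The calculation gives a 19.9 kcal/mol barrier above the complex of the two partners, in electronic energy at B3LYP-D3(BJ)/def2-SVP in the gas phase. Beside it stands a 21.5 kcal/mol barrier above the complex of the two partners, in electronic energy at ωB97M-V/def2-TZVP//B3LYP-D3(BJ)/def2-SVP in the gas phase.

How far have the two forming bonds come at the transition state? The two forming bonds have made 26% of their change in bond order at the transition state, on average: by that measure (under 40% early, over 60% late) it is early; where it lies on the way, in per cent of the stretch, is another measure. The path runs in one stage.

What do C1-C9 and N4-C6 look like deep into the stretch? At 96% of the stretch of the path in which the bonds change, the electronic energy at B3LYP-D3(BJ)/def2-SVP in the gas phase is 28.6 kcal/mol below the complex of the two partners, with C1-C9 at 1.59 Å (bond order 0.95), N4-C6 at 1.58 Å (0.96). At 96% of that stretch the path is not yet at its end: the energy there lies 14.5 kcal/mol above the minimum at the product end of the path. The step has a reaction energy that comes to -43.1 kcal/mol between the minima at the two ends of the path, in electronic energy at B3LYP-D3(BJ)/def2-SVP in the gas phase.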